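Let us begin with what the forecaster could see: the structures, the bonds that change, the level, the medium and what was asked. It saw no number of the calculation. We put the step on the board: `c1c(-c2cc(cc(c2)Cl)Cl)[cH:9][cH:8][c:4](NC(=S)Nc2c(C)cccc2)n1.F[C:6](F)F>>c1ccc(c(NC(N[C:4]2N=CC(=[CH:9][C@@H:8]2[C:6](F)(F)F)c2cc(cc(c2)Cl)Cl)=S)c1)C`. The change drawn is an attack of a small carbon radical at a ring carbon of a six-membered aromatic ring.

Let us read the drawing slowly. The substrate carries a six-membered ring with one ring nitrogen, and C4 in that ring bears the thiourea nitrogen. C8 is the ring carbon next to C4, with C9 on its other side, and C6 is the carbon of the trifluoromethyl radical. C8-C6 forms, and no bond breaks. In the drawn product C4-C8 falls to a single bond and C8-C9 becomes single. C8 there bears its hydrogen and the trifluoromethyl group, and the unpaired electron is drawn on C4.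

What can one reason from these drawings alone? The forecaster reasoned that the radical was strongly electrophilic. It thought C8 was one of the more electron-rich ring positions because C8 stood ortho to the nitrogen substituent on C4. The forecaster expected polar charge transfer at the transition state to lower the barrier. It reasoned that the addition would be strongly exothermic and the radical highly reactive, so the electronic part of the barrier should not be the main cost. The forecaster expected that cost to be entropic, because bringing two separated species together at the standard state should sacrifice translational and rotational entropy. The forecaster reasoned that so exothermic a step should have an early transition state, and it judged the length of C8-C6 there from that.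

Now we turn to the calculation. Behind both energies and geometries stands a neural network potential named OrbMol v2. The measure is gas-phase free energy (298 K, 1 atm, Grimme's treatment of low modes), from the separate molecules.

We start a row for each ring bond, with a C4-C8 length of 1.40 Å at the path's reactant end and a C8-C9 distance of 1.38 Å at the start of the path. The next column holds a C4-C8 distance of 1.42 Å at the transition state and a C8-C9 distance of 1.40 Å at the saddle. The third column holds a C4-C8 distance of 1.51 Å at the product end and a C8-C9 distance of 1.50 Å at the path's end. The remaining row on the board holds a C8-C6 distance of 1.54 Å at the path's end and a C8-C6 distance of 2.24 Å at the saddle point. The guess of 2.32 Å for C8-C6 turned out 0.08 Å too long.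

Now the energies. For the step as a whole we write down a reaction energy that comes to -13.0 kcal/mol between the separated, relaxed molecules of both sides. Beside it goes a barrier of 14.7 kcal/mol. The blind guess of 10.5 kcal/mol for the barrier turned out 4.2 kcal/mol too low. The path was traced from one initial conformer. The potential was fitted to ωB97M-V/def2-TZVPD. The energy of the separated reactants was raised by four tenths of a kcal/mol, to agree with DFT on similar steps.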